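Which bonds have to be made and broken in `C[C:6]([CH3:8])=[CH:9][N-:1][N+:4]#[C:3]c1ccc(C#N)cc1>>C[C:6](=[CH2:8])/[CH:9]=[N:1]\[N:4]=[CH:3]\c1ccc(C#N)cc1`? H8-C3 has to be made and H8-C8 has to be broken.

As drawn, from left to right, this step is a [1,6] shift of hydrogen from a methyl group, cis to the dipole on the far carbon of the vinyl group, to the nitrile carbon of an N-vinyl nitrile imine, giving an azine.

This shift is one of two rival steps of this nitrile imine, and this calculation does not show it to beat the other, ring closure to a 4H-pyrazole.

What stands at the reacting atoms in the reactant? C8 is a methyl carbon on C6, and it holds H8 and two further hydrogens. C6 also bears a second methyl group and is double-bonded to C9, a carbon with one hydrogen. C9 is joined to N1, which carries the formal negative charge. N1 is joined to N4, which carries the formal positive charge and is triple-bonded to C3. C3 has no hydrogen; its other bond goes to a phenyl ring with a cyano group para to it.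

How far apart are the two ends of the shift? The chain from C8 to C3 runs through C6, C9, N1 and N4: six atoms, with H8 on one end of it in the reactant and on the other end in the product.

What is new in the product? The product is a neutral molecule with no formal charges. C3 bears the former H8 and the phenyl ring, and it is double-bonded to N4, where N4-C3 was drawn triple. C8-C6 rises to a double bond, which leaves a methylene end on C6. C9-N1 rises to a double bond, and C6-C9 drops to a single bond.

Geometries from B3LYP-D3(BJ)/def2-SVP; on them electronic energies in the gas phase, barriers from the reactant at its lowest located minimum.

From B3LYP-D3(BJ)/def2-SVP to ωB97M-V/def2-TZVP this step's barrier goes from 26.1 kcal/mol to 25.8 kcal/mol: by -0.3 kcal/mol.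

Over 99 steps of the class, computed alike, that change has a median of +1.3 kcal/mol; its middle eight tenths run from -0.2 kcal/mol to +2.3 kcal/mol: this step lies under the lower end of that span.

The class's median move, +1.3 kcal/mol, is smaller than the allowance, so it is the allowance that counts; take what B3LYP-D3(BJ)/def2-SVP gives for the barrier of a next step computed alike, add the class's median, and the result estimates the ωB97M-V/def2-TZVP barrier within an allowance of 1.5 kcal/mol: no fewer than eight of ten counted steps lay within the allowance.

With nothing added this step's barriers at B3LYP-D3(BJ)/def2-SVP and at ωB97M-V/def2-TZVP lie 0.3 kcal/mol apart; the sum with the median is 27.4 kcal/mol, 1.6 kcal/mol the distance left: outside the allowance; for this one step adding the median widens the miss.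

This step is one of the 99 steps counted.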